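`CC(C)/[CH:5]=[S+:9]/[O-:7].C1CC1[CH:1]=[CH2:8]`

Start with the ring of atoms in which the bonds change: C5, S9, O7, C1 and C8, five atoms that you can trace round on the page. Here is the reaction as drawn: `CC(C)/[CH:5]=[S+:9]/[O-:7].C1CC1[CH:1]=[CH2:8]>>CC(C)[C@H:5]1[S:9][O:7][C@H:1](C2CC2)[CH2:8]1`. The step drawn here, read from left to right, is a 1,3-dipolar cycloaddition of a sulfine (a thiocarbonyl oxide) to an alkene.

Read the left-hand partner with me. C5 carries the isopropyl group and one hydrogen, and it is doubly bonded to S9. S9 carries a formal positive charge and is joined to O7, which carries a formal negative charge. Now take the right-hand partner, the alkene. C1 bears the cyclopropyl group and is doubly bonded to C8, the methylene end.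

Turn to the right-hand side of the arrow and you will see the two new bonds, C5-C8 and O7-C1. C5 is joined to C8 and O7 is joined to C1, so a ring closes, and in that ring C8 stands between C5 and C1. S9 and O7 stay joined to each other, and the formal charges on them are gone from the drawing. C5-S9 drops to a single bond, and C8-C1 drops to a single bond. C5 and C1 each become stereocentres in the product as drawn. The transition state followed here is the exo one, with cyclopropyl as the reference group on the alkene.

Now to the path. The path has a single stage. Barriers are counted from the complex of the two partners; unless something else is named they are given in electronic energy, in the gas phase, at B3LYP-D3(BJ)/def2-SVP. By bond order is meant the Wiberg bond order in the IAO basis. Keep your eye on C5 and C8 on one side of the ring, and on O7 and C1 on the other. At 3% of the stretch of the path in which the bonds change the electronic energy at B3LYP-D3(BJ)/def2-SVP in the gas phase is 7.7 kcal/mol above the complex of the two partners, with C5-C8 at 2.65 Å (bond order 0.07), O7-C1 at 2.71 Å (0.05).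

Where does the transition state lie? The transition state comes at 42% of the stretch of the path in which the bonds change. How far have the bond changes come there? Judged by how far the bond changes have come at the transition state, 35% on average (under 40% early, over 60% late), the transition state is early; the per cent of the stretch says where it lies on the way, which is another measure. And how high is it? The calculation finds a 15.5 kcal/mol barrier in electronic energy above the complex of the two partners at B3LYP-D3(BJ)/def2-SVP in the gas phase. Beside it stands a 23.1 kcal/mol barrier in electronic energy above the complex of the two partners at ωB97M-V/def2-TZVP//B3LYP-D3(BJ)/def2-SVP in the gas phase.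

Now look again at C5-C8 and O7-C1. At 76% of the stretch of the path in which the bonds change the electronic energy at B3LYP-D3(BJ)/def2-SVP in the gas phase is 3.6 kcal/mol below the complex of the two partners, with C5-C8 at 1.64 Å (bond order 0.93), O7-C1 at 1.99 Å (0.63). At 76% of that stretch the path is not yet at its end: the energy there lies 33.8 kcal/mol above the minimum at the product end of the path. Across the whole step the calculation gives a reaction energy of -37.4 kcal/mol in electronic energy between the minima at the two ends of the path at B3LYP-D3(BJ)/def2-SVP in the gas phase. The def2-SVP basis is too small for the bonds of oxidised sulfur. With the geometries unchanged, a better level, ωB97M-V/def2-TZVP, gives this step a reaction energy of -32.6 kcal/mol.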